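`[CH:8]#[N+:7][NH-:9].C1CC1[C:3](C1CC1)=[O:4]`

I start with what is drawn. C3 is a carbonyl carbon with a double bond to O4, and it carries two cyclopropyl groups. The other partner is a chain of three atoms. C8 carries one hydrogen and is drawn with a triple bond to N7. N7 bears the formal plus charge. N9 carries one hydrogen and the formal minus charge.

The whole step, as drawn: `[CH:8]#[N+:7][NH-:9].C1CC1[C:3](C1CC1)=[O:4]>>C1CC1[C:3]1(C2CC2)[NH:9][N:7]=[CH:8][O:4]1`.

The step drawn here, read from left to right, is a 1,3-dipolar cycloaddition of a nitrile imine to a carbonyl group.

I read off the changes. C8-O4 forms. N9-C3 forms. O4-C3 drops to a single bond, and N7-C8 drops to a double bond. The product is a ring of five atoms: C3, N9, N7, C8 and O4.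

Now the geometries. The saddle point and the minima on both sides were optimised at B3LYP-D3(BJ)/def2-SVP, and every other level here is a single point on those geometries. At the saddle point the reacting atoms form a ring of five atoms.

That leaves me with open questions. How high is the barrier at the geometry's own level? What does each single point give? How far does each one stand from the geometry's own level?

I fix the convention now: energies are given in electronic energy at B3LYP-D3(BJ)/def2-SVP in the gas phase and a barrier is counted from the separated molecules, unless something else is named.

I take the geometry's own level to begin with, and the calculation arrives at a barrier that comes to 9.5 kcal/mol in electronic energy above the separated molecules at B3LYP-D3(BJ)/def2-SVP in the gas phase. The first single point has a barrier that comes to 16.2 kcal/mol in electronic energy above the separated molecules at B3LYP/def2-SVP//B3LYP-D3(BJ)/def2-SVP in the gas phase. I turn to the next name on my list and write down a barrier that comes to 11.0 kcal/mol in electronic energy above the separated molecules at M06-2X/6-31G(d)//B3LYP-D3(BJ)/def2-SVP in the gas phase. The same name with the other basis set comes out as a barrier that comes to 14.2 kcal/mol in electronic energy above the separated molecules at M06-2X/def2-TZVP//B3LYP-D3(BJ)/def2-SVP in the gas phase. The remaining single point leaves me with a barrier that comes to 14.7 kcal/mol in electronic energy above the separated molecules at ωB97X-D/def2-TZVP//B3LYP-D3(BJ)/def2-SVP in the gas phase.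

Now the far end of the step, the product against the two starting molecules. I go through the levels in the same order. The geometry's own level has a -41.8 kcal/mol reaction energy in electronic energy between the separate, relaxed molecules of the two sides at B3LYP-D3(BJ)/def2-SVP in the gas phase. Next comes a -35.0 kcal/mol reaction energy in electronic energy between the separate, relaxed molecules of the two sides at B3LYP/def2-SVP//B3LYP-D3(BJ)/def2-SVP in the gas phase. Then I note a -52.1 kcal/mol reaction energy in electronic energy between the separate, relaxed molecules of the two sides at M06-2X/6-31G(d)//B3LYP-D3(BJ)/def2-SVP in the gas phase. After that I have a -46.3 kcal/mol reaction energy in electronic energy between the separate, relaxed molecules of the two sides at M06-2X/def2-TZVP//B3LYP-D3(BJ)/def2-SVP in the gas phase. My list of reaction energies closes with a -44.8 kcal/mol reaction energy in electronic energy between the separate, relaxed molecules of the two sides at ωB97X-D/def2-TZVP//B3LYP-D3(BJ)/def2-SVP in the gas phase.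

Back to the barrier, and to the distance of each level from the geometry's own. I begin with the dispersion term: at B3LYP-D3(BJ)/def2-SVP, in electronic energy, the D3(BJ) dispersion term lowers the barrier, counted from the separated molecules, by 6.7 kcal/mol. I go on to the next level in my order, and set against B3LYP-D3(BJ)/def2-SVP, M06-2X/6-31G(d)//B3LYP-D3(BJ)/def2-SVP raises the barrier, counted from the separated molecules, by 1.5 kcal/mol; both barriers are in electronic energy in the gas phase. Then the level after it: set against B3LYP-D3(BJ)/def2-SVP, M06-2X/def2-TZVP//B3LYP-D3(BJ)/def2-SVP raises the barrier, counted from the separated molecules, by 4.7 kcal/mol; both barriers are in electronic energy in the gas phase. I finish with the one that remains: set against B3LYP-D3(BJ)/def2-SVP, ωB97X-D/def2-TZVP//B3LYP-D3(BJ)/def2-SVP raises the barrier, counted from the separated molecules, by 5.2 kcal/mol; both barriers are in electronic energy in the gas phase.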